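How far along its path does the saddle point of the step `FC(F)(F)[C:10](/[CH:6]=[CH:4]\[CH:8]=[CH:5]/[CH3:11])=[CH:1]\Cl>>FC(F)(F)/[C:10](=[CH:6]/[CH:4]=[CH:8]\[CH:5]=[CH2:11])[CH2:1]Cl` lie, and where does that stand among the steps of its class?

The bond to be made is H11-C1 and the bond to be broken is H11-C11; these are the only two bonds in the step that form or break outright. As drawn, from left to right, this step is a [1,7]-sigmatropic hydrogen shift.

The reactant `[CH3:11]\[CH:5]=[CH:8]/[CH:4]=[CH:6]\[C:10](=[CH:1]\Cl)C(F)(F)F` is an open-chain triene. Its seven chain carbons run C11, C5, C8, C4, C6, C10, C1, and its three double bonds are C5-C8, C4-C6 and C10-C1. C11 is a methyl carbon at one terminus of the chain: it bears H11 and two other hydrogens and is joined to C5 by a single bond. C1 stands at the other terminus and bears one hydrogen and one chlorine atom. C10, the neighbour of C1, bears the trifluoromethyl group, the one branch on the chain. C5, C8, C4 and C6 each carry one hydrogen and no other group. The hydrogen that moves therefore leaves a carbon bearing hydrogens alone and arrives at a carbon bearing chlorine, with the trifluoromethyl group on the adjacent carbon.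

With H11 moved from C11 to C1, the double bonds of the chain shift by one position. C10-C1 drops to a single bond, and so do C4-C6 and C5-C8. C11-C5 rises to a double bond, and so do C8-C4 and C6-C10. The carbon skeleton stays the same throughout: no carbon-carbon bond forms or breaks, and the chlorine stays on C1.

The product `[CH2:11]=[CH:5]/[CH:8]=[CH:4]\[CH:6]=[C:10](/[CH2:1]Cl)C(F)(F)F` is again an open-chain triene, now with its double bonds at C11-C5, C8-C4 and C6-C10. C11 has gone from three hydrogens to two and is a methylene end. C1 has gone from one hydrogen to two and is the carbon of a chloromethyl group on C10. That same carbon C10 keeps the trifluoromethyl group and is now doubly bonded to C6.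

A bond's progress is the share made of its change in Wiberg bond order from end to end of the path; the energies, electronic, in the gas phase, at B3LYP-D3(BJ)/def2-SVP, count from the minimum at the reactant end of the path. The step has a barrier of 17.8 kcal/mol and a reaction energy of +1.3 kcal/mol. The saddle point in numbers: H11-C1 1.35 Å (bond order 0.46) and H11-C11 1.36 Å (bond order 0.45). At the saddle point the two forming and breaking bonds have come 51% of their way on the mean; its class, 344 steps computed alike, has a median of 50%, with eight of ten from 46% to 53%: this step lies inside that span. Of these steps the half with a reaction energy of -0.8 kcal/mol or under has its saddle points at a median of 49%, the other half at 51%: in this class the bonds have come less far at the saddle points of the steps with the lower reaction energies; this step is of the half with the higher reaction energies. Its class beside two others computed alike, in the order of their median reaction energies; each gives that median and the median of how far the bonds have come at the saddle points: 169 steps of the kind a retro-Diels-Alder loss of carbon dioxide from the bicyclic adduct of a 2-pyrone and an alkyne: -53.1 kcal/mol, 39%; 70 steps of the kind a ring closure of an alpha-diazoimine to a 1,2,3-triazole: -21.4 kcal/mol, 20%; this step's own class, 344 steps: -0.8 kcal/mol, 50%. Eight of ten or more of the steps of this step's class keep within 4 points of its median; allow for as much on a next step of the class; less far the lower that next step's reaction energy. This step's barrier is better taken from ωB97M-V/def2-TZVP, which on the same geometries gives 25.2 kcal/mol. A path's ends need not be the lowest conformers: between the lowest located minima of the two sides, ωB97M-V/def2-TZVP gives an electronic reaction energy of -4.6 kcal/mol, so the reaction as a whole is downhill.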